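`COC(=O)[N-:2][N+:6](C)=[CH2:1].C/[CH:8]=[CH:3]/C=O`

What does exchanging the formyl group on C3 for a nitro group do to the barrier of this cycloaddition, and what can be told about the two transition states?

The structures as drawn fix the position of the change. The dipole `COC(=O)[N-:2][N+:6](C)=[CH2:1]` carries the ester group on N2 and a methyl group on N6, and C1 is a methylene end. The alkene `C/[CH:8]=[CH:3]/C=O` has a methyl group on C8 and the formyl group on C3. In the second member, `C/[CH:8]=[CH:3]/[N+](=O)[O-]`, a nitro group stands on C3 in place of the formyl group, and everything else stays as it was. Two bonds form, C1-C3 and N2-C8, and they close the ring of `COC(=O)[N:2]1[C@@H:8](C)[C@H:3](C=O)[CH2:1][N:6]1C`. The varied group therefore sits directly on a reacting atom, C3, one end of the new bond C1-C3. The other new bond, N2-C8, ends on C8, the neighbour of C3.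

The forecaster reasoned that electrons would pass from the highest occupied orbital of the dipole into the lowest empty orbital of the alkene. It thought the nitro group the stronger acceptor of the two, and it expected that group to bring the empty orbital of the alkene further down. The forecaster concluded that the nitro member would have the lower barrier, and it guessed by how much.

What follows is electronic energy at ωB97M-V/def2-TZVP on geometries from B3LYP-D3(BJ)/def2-SVP in the gas phase, with each barrier counted from the separated molecules, wherever nothing else is named. On the direction of the effect, the blind forecast that the nitro member would have the lower barrier holds: the barrier in electronic energy above the separated molecules at ωB97M-V/def2-TZVP//B3LYP-D3(BJ)/def2-SVP in the gas phase for the nitro member, -2.8 kcal/mol, is lower than that for the formyl member, -0.6 kcal/mol. The blind forecast of 2.5 kcal/mol for the gap by which the nitro member would lie below the other, both barriers taken in electronic energy above the separated molecules at ωB97M-V/def2-TZVP//B3LYP-D3(BJ)/def2-SVP in the gas phase, came out 0.3 kcal/mol too large, which counts as a hit. Stated as one difference between the members, the barrier in electronic energy above the separated molecules at ωB97M-V/def2-TZVP//B3LYP-D3(BJ)/def2-SVP in the gas phase of the nitro member lies 2.2 kcal/mol below that of the formyl member.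

Now the transition states. Each is endo, and that of the formyl member is also s-cis. The transition state is early in both members. The atom to ask about is C3, the one that bears the varied group. Bond orders are Wiberg bond orders in the IAO basis and charges are IAO charges, at B3LYP-D3(BJ)/def2-SVP. On this atom, the charge on C3 at the transition state of the formyl member, -0.27 e, is more negative than that at the transition state of the nitro member, -0.18 e. Next are the two forming bonds, C1-C3 and N2-C8, and the remaining reacting atoms. The two members are about the same in the mean share of their change in bond order that the two forming bonds have made, the charge on C1, the charge on N2, the charge on C8 and the synchronicity, all at the transition state.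

The step ends at the ring products: the reaction energy in electronic energy between the separate, relaxed molecules of the two sides at ωB97M-V/def2-TZVP//B3LYP-D3(BJ)/def2-SVP in the gas phase for the nitro member, -52.2 kcal/mol, is lower than that for the formyl member, -48.5 kcal/mol. The last comparison takes up the barriers once more: the barrier in electronic energy above the separated molecules at B3LYP-D3(BJ)/def2-SVP in the gas phase for the formyl member, -6.8 kcal/mol, is higher than that for the nitro member, -8.7 kcal/mol.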